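`C[C:9](=[O:8])[CH:1]=[C:7]=[O:2].O=[N+]([O-])c1cccc([CH:5]=[O:4])c1`

The left-hand partner has two groups on C1: a ketene, with C7 double-bonded to C1 and to O2, and a ketone, with C9 bearing a methyl group and O8. The right-hand partner is an aldehyde, with C5 double-bonded to O4, and C5 is attached to a benzene ring that has a nitro group in the meta position. The whole step as drawn: `C[C:9](=[O:8])[CH:1]=[C:7]=[O:2].O=[N+]([O-])c1cccc([CH:5]=[O:4])c1>>C[C:9]1=[CH:1][C:7](=[O:2])[O:4][C@H:5](c2cccc([N+](=O)[O-])c2)[O:8]1`. On the right, O8-C5 and C7-O4 are new bonds, C5-O4 and C1-C7 drop to single bonds, O8-C9 drops to a single bond, and C9-C1 rises to a double bond. The product is a six-membered ring.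

As drawn, from left to right, this step is a [4+2] cycloaddition of an alpha-oxoketene with a carbonyl compound to a 1,3-dioxin-4-one.

From the structures one would expect C7 to be strongly electrophilic and the attack of O4 on C7 to govern the barrier. The forecaster reasoned that the meta nitro group would make C5 more electrophilic and O4 less electron-rich. It expected a net penalty from the nitro group. The forecaster still expected a low barrier, since it thought such ketenes very reactive toward carbonyl partners. The forecaster reasoned that two strong single bonds would replace the cumulated carbon-carbon double bond of the ketene and the carbonyl pi bond of the aldehyde. It expected a moderate release of energy, since it thought such ring closures reversible on heating.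

What follows is electronic energy at ωB97M-V/def2-TZVP on geometries from B3LYP-D3(BJ)/def2-SVP in the gas phase wherever nothing else is named, with each barrier counted from the separated molecules. The calculation places the saddle point at a barrier of 3.5 kcal/mol in electronic energy above the separated molecules at ωB97M-V/def2-TZVP//B3LYP-D3(BJ)/def2-SVP in the gas phase. The blind forecast of 13.0 kcal/mol for the barrier in electronic energy above the separated molecules at ωB97M-V/def2-TZVP//B3LYP-D3(BJ)/def2-SVP in the gas phase lies 9.5 kcal/mol over the calculated value.

The same saddle point can be quoted in other kinds of energy. Zero-point energy comes next, with a barrier of 5.1 kcal/mol in electronic energy with zero-point energy above the separated molecules at ωB97M-V/def2-TZVP//B3LYP-D3(BJ)/def2-SVP in the gas phase. Enthalpy shows a barrier of 4.7 kcal/mol in enthalpy above the separated molecules at ωB97M-V/def2-TZVP//B3LYP-D3(BJ)/def2-SVP in the gas phase. Free energy shows a barrier of 17.3 kcal/mol in free energy (harmonic, 1 atm) above the separated molecules at ωB97M-V/def2-TZVP//B3LYP-D3(BJ)/def2-SVP in the gas phase. The Grimme treatment of low modes gives a barrier of 18.9 kcal/mol in free energy (low modes after Grimme, 1 atm) above the separated molecules at ωB97M-V/def2-TZVP//B3LYP-D3(BJ)/def2-SVP in the gas phase.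

The standard state of a free energy for dissolved molecules is the fixed reference concentration to which each molecule is referred, and it takes the place of the fixed pressure of a gas. On that footing the harmonic treatment gives a barrier of 15.4 kcal/mol in free energy (harmonic, 1 M) above the separated molecules at ωB97M-V/def2-TZVP//B3LYP-D3(BJ)/def2-SVP in the gas phase. The low-mode treatment gives a barrier of 17.0 kcal/mol in free energy (low modes after Grimme, 1 M) above the separated molecules at ωB97M-V/def2-TZVP//B3LYP-D3(BJ)/def2-SVP in the gas phase.

The count can also start from the complex that the two partners form. Counted from there, the step has a barrier of 10.5 kcal/mol in electronic energy above the complex of the two partners at ωB97M-V/def2-TZVP//B3LYP-D3(BJ)/def2-SVP in the gas phase. In free energy, the same start gives a barrier of 13.0 kcal/mol in free energy (harmonic, 1 atm) above the complex of the two partners at ωB97M-V/def2-TZVP//B3LYP-D3(BJ)/def2-SVP in the gas phase. Counted from the complex of the two partners the barrier in electronic energy at B3LYP-D3(BJ)/def2-SVP in the gas phase is 8.8 kcal/mol higher than counted from the separated molecules. The depth of the complex is no sharp number here: in a double-zeta basis close partners borrow each other's basis functions, and that lowers both the complex and the transition state by a few kcal/mol against the separated molecules.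

Now to where the step leads. The path has a reaction energy of -20.5 kcal/mol in electronic energy between the minima at the two ends of the path at B3LYP-D3(BJ)/def2-SVP in the gas phase. The step has a reaction energy of -22.0 kcal/mol in electronic energy between the minima at the two ends of the path at ωB97M-V/def2-TZVP//B3LYP-D3(BJ)/def2-SVP in the gas phase. The calculation gives a reaction energy of -28.9 kcal/mol in electronic energy between the separate, relaxed molecules of the two sides at ωB97M-V/def2-TZVP//B3LYP-D3(BJ)/def2-SVP in the gas phase. The blind forecast of -20.0 kcal/mol for the reaction energy in electronic energy between the separate, relaxed molecules of the two sides at ωB97M-V/def2-TZVP//B3LYP-D3(BJ)/def2-SVP in the gas phase lies 8.9 kcal/mol over the calculated value.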